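`C[C:7](=[CH2:6])[CH2:1][S@:5](C)=[N:2]C(=O)c1ccccc1Cl`

Groups come before anything else. S5 carries a methyl group, the allyl chain through C1, and a double bond to N2. N2 carries an ortho-chlorobenzoyl group. C1 is a methylene joined to C7, C7 bears a methyl group, and C7 is double-bonded to the methylene end C6.

The step as drawn: `C[C:7](=[CH2:6])[CH2:1][S@:5](C)=[N:2]C(=O)c1ccccc1Cl>>C[C:7]([CH2:6][N:2](C(=O)c1ccccc1Cl)[S:5]C)=[CH2:1]`

The step drawn here, read from left to right, is a [2,3] rearrangement of an allyl sulfilimine to an N-allyl sulfenamide.

Comparing the two sides: C6-N2 forms and C1-S5 breaks. C6-C7 drops to a single bond and C7-C1 rises to a double bond. S5 keeps its methyl group and stays on N2, now by a single bond as drawn.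

What would one expect from the structures alone? The forecaster reasoned that a weak carbon-sulfur bond and a formal sulfur-nitrogen double bond were being traded for a strong carbon-nitrogen bond and a normal sulfur-nitrogen single bond. It reasoned that the acyl group on N2 would stabilise the reactant by spreading its negative charge into the carbonyl, and that this would raise the barrier. The forecaster expected the same carbonyl to stabilise the product nitrogen equally, so the drive downhill should remain. The forecaster expected a readily crossed barrier for a concerted shift and a reaction that gives off energy.

How high is the barrier, then?

The setting, unless another is named: electronic energy, ωB97M-V/def2-TZVP//B3LYP-D3(BJ)/def2-SVP, the gas phase, with a barrier measured from the reactant at its lowest located minimum.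

The saddle point stands at a barrier of 24.6 kcal/mol in electronic energy above the reactant at its lowest located minimum at ωB97M-V/def2-TZVP//B3LYP-D3(BJ)/def2-SVP in the gas phase. The blind forecast of 21.0 kcal/mol for the barrier in electronic energy above the reactant at its lowest located minimum at ωB97M-V/def2-TZVP//B3LYP-D3(BJ)/def2-SVP in the gas phase proved 3.6 kcal/mol too low.

That one saddle point carries other numbers too. Keep the structures and change only the level of theory. With the saddle point and the minima on both sides kept as optimised at B3LYP-D3(BJ)/def2-SVP, the barrier in electronic energy above the reactant at its lowest located minimum in the gas phase comes to 12.4 kcal/mol at B3LYP-D3(BJ)/def2-SVP, 21.2 kcal/mol at ωB97X-D/6-311+G(d,p), 19.6 kcal/mol at ωB97X-D/def2-SVP, 24.7 kcal/mol at ωB97X-D/def2-TZVP and 24.6 kcal/mol at ωB97M-V/def2-TZVP.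

Against the geometry's own level, there are three shifts to note down. Shift by shift, from B3LYP-D3(BJ)/def2-SVP to ωB97X-D/def2-SVP//B3LYP-D3(BJ)/def2-SVP the barrier, counted from the reactant at its lowest located minimum, rises by 7.2 kcal/mol; both barriers are in electronic energy in the gas phase. Next, from B3LYP-D3(BJ)/def2-SVP to ωB97X-D/6-311+G(d,p)//B3LYP-D3(BJ)/def2-SVP the barrier, counted from the reactant at its lowest located minimum, rises by 8.8 kcal/mol; both barriers are in electronic energy in the gas phase. Then, from B3LYP-D3(BJ)/def2-SVP to ωB97X-D/def2-TZVP//B3LYP-D3(BJ)/def2-SVP the barrier, counted from the reactant at its lowest located minimum, rises by 12.3 kcal/mol; both barriers are in electronic energy in the gas phase.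

Solvent comes last, as four continuum models. To begin, the barrier, counted from the reactant at its lowest located minimum, rises by 2.2 kcal/mol on the way from the gas phase into a conductor-like polarizable continuum model of acetonitrile, at B3LYP-D3(BJ)/def2-SVP, in electronic energy. Then, the barrier, counted from the reactant at its lowest located minimum, rises by 1.8 kcal/mol on the way from the gas phase into the SMD (solvation model based on density) continuum model of acetonitrile, at B3LYP-D3(BJ)/def2-SVP, in electronic energy. For the remaining pair, the barrier, counted from the reactant at its lowest located minimum, rises by 1.3 kcal/mol on the way from the gas phase into a conductor-like polarizable continuum model of toluene, at B3LYP-D3(BJ)/def2-SVP, in electronic energy, and the barrier, counted from the reactant at its lowest located minimum, moves by 0.9 kcal/mol on the way from the gas phase into the SMD (solvation model based on density) continuum model of toluene, at B3LYP-D3(BJ)/def2-SVP, in electronic energy: the two values count as about the same.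

Where does the step lead?

The path closes with a reaction energy of -19.4 kcal/mol in electronic energy between the minima at the two ends of the path at ωB97M-V/def2-TZVP//B3LYP-D3(BJ)/def2-SVP in the gas phase. The same path has a reaction energy of -26.2 kcal/mol in electronic energy between the minima at the two ends of the path at B3LYP-D3(BJ)/def2-SVP in the gas phase. The step also comes with a reaction energy of -21.4 kcal/mol in electronic energy between the reactant and the product, each at its lowest located minimum at ωB97M-V/def2-TZVP//B3LYP-D3(BJ)/def2-SVP in the gas phase. The blind forecast of -22.0 kcal/mol for the reaction energy in electronic energy between the reactant and the product, each at its lowest located minimum at ωB97M-V/def2-TZVP//B3LYP-D3(BJ)/def2-SVP in the gas phase proved 0.6 kcal/mol too low, which counts as a hit.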